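Start with the drawing: `CCC(=O)[N-:6][N+:9](C)=[CH2:2].C1CC1[C:7]#[CH:3]>>CCC(=O)[N:6]1[N:9](C)[CH2:2][CH:3]=[C:7]1C1CC1`. N6 carries a propanoyl group and a formal negative charge, and N9 carries a methyl group and a formal positive charge. C2 is a bare methylene end, double-bonded to N9. On the alkyne, C7 bears the cyclopropyl group, and C3 is the terminal carbon with only a hydrogen on it.

As drawn, from left to right, this step is a 1,3-dipolar cycloaddition of an azomethine imine to an alkyne.

Two bonds form, C2-C3 and N6-C7. The product, `CCC(=O)[N:6]1[C:7](C2CC2)=[CH:3][CH2:2][N:9]1C`, has a five-membered ring. C2-N9 drops to a single bond, and C3-C7 ends up as the ring's double bond, with the cyclopropyl group still on C7 and the propanoyl group still on N6.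

Looking at this as someone planning the coupling, I have three questions for the calculation. How high is the barrier? What is the reaction energy? And how far apart do those numbers sit when the level changes and the geometries stay put?

The saddle point and the minima on both sides were optimised at B3LYP-D3(BJ)/def2-SVP, and the other levels here are single points on those geometries. Unless something else is named, barriers are counted from the separated molecules and given in electronic energy, in the gas phase, at B3LYP-D3(BJ)/def2-SVP. For the climb to the saddle point, the calculation gives a barrier of 8.2 kcal/mol in electronic energy above the separated molecules at B3LYP-D3(BJ)/def2-SVP in the gas phase. For the step as a whole, it finds a reaction energy of -64.0 kcal/mol in electronic energy between the separate, relaxed molecules of the two sides at B3LYP-D3(BJ)/def2-SVP in the gas phase.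

Now the same structures at the other levels, one at a time. The first single point brings a barrier of 15.7 kcal/mol in electronic energy above the separated molecules at B3LYP/6-31G(d)//B3LYP-D3(BJ)/def2-SVP in the gas phase. For the step as a whole, it brings a reaction energy of -55.5 kcal/mol in electronic energy between the separate, relaxed molecules of the two sides at B3LYP/6-31G(d)//B3LYP-D3(BJ)/def2-SVP in the gas phase. Put against the starting level, with B3LYP-D3(BJ)/def2-SVP as the reference, B3LYP/6-31G(d)//B3LYP-D3(BJ)/def2-SVP gives a barrier, counted from the separated molecules, that is 7.5 kcal/mol higher, in electronic energy in the gas phase.

The next level keeps that basis set and changes the functional. Here the climb comes out as a barrier of 11.1 kcal/mol in electronic energy above the separated molecules at M06-2X/6-31G(d)//B3LYP-D3(BJ)/def2-SVP in the gas phase. The step as a whole comes with a reaction energy of -67.0 kcal/mol in electronic energy between the separate, relaxed molecules of the two sides at M06-2X/6-31G(d)//B3LYP-D3(BJ)/def2-SVP in the gas phase. With B3LYP-D3(BJ)/def2-SVP as the reference, M06-2X/6-31G(d)//B3LYP-D3(BJ)/def2-SVP gives a barrier, counted from the separated molecules, that is 2.9 kcal/mol higher, in electronic energy in the gas phase.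

The last level changes the functional again and uses a different basis set. The climb now stands at a barrier of 13.6 kcal/mol in electronic energy above the separated molecules at ωB97X-D/def2-TZVP//B3LYP-D3(BJ)/def2-SVP in the gas phase. The step as a whole stands at a reaction energy of -62.8 kcal/mol in electronic energy between the separate, relaxed molecules of the two sides at ωB97X-D/def2-TZVP//B3LYP-D3(BJ)/def2-SVP in the gas phase. With B3LYP-D3(BJ)/def2-SVP as the reference, ωB97X-D/def2-TZVP//B3LYP-D3(BJ)/def2-SVP gives a barrier, counted from the separated molecules, that is 5.4 kcal/mol higher, in electronic energy in the gas phase.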